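`C[C@H:6]1[C:3](=O)[CH:9]=[C:4]1Cl`

Four carbon atoms, C3, C9, C4 and C6, make up the ring of every reactant in this series, and the groups on them can be read straight off the drawings. C3 carries the carbonyl oxygen, C9 one hydrogen, and C6 one hydrogen and a methyl group. C4 carries the one group that varies, as in the chloro member `C[C@H]1C(=O)C=C1Cl`, the 2-chlorophenyl member `C[C@@H]1C(=O)C=C1c1ccccc1Cl`, the acetoxymethyl member `CC(=O)OCC1=CC(=O)[C@H]1C`, the methoxy member `COC1=CC(=O)[C@H]1C` and the isopropyl member `CC(C)C1=CC(=O)[C@H]1C`.

All five members undergo one reaction, written here for the chloro member: `C[C@H:6]1[C:3](=O)[CH:9]=[C:4]1Cl>>C/[CH:6]=[C:4](\Cl)[CH:9]=[C:3]=O`. C3-C6 breaks, and the ring of four becomes an open chain of the same four carbons. As drawn, one bond breaks and none forms. C3-C9 rises to a double bond, C4-C6 rises to a double bond, and C9-C4 drops to a single bond. C3 ends with double bonds to C9 and to its oxygen, the ketene unit of the chain, while C6 keeps its methyl group and becomes a doubly bonded carbon at the opposite end of the chain.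

Where does the varied group stand relative to these changes? C4 is neither end of the bond that breaks. It is bonded to C6, one end of that bond, and it shares C4-C6 and C9-C4, both of which change as drawn. C3, the other end, lies opposite C4 in the ring and has no bond to it.

The atom bonded to C4 sorts the members into three sets. The chloro member has a chlorine atom there, the methoxy member an oxygen atom, and the other three a carbon atom. Those three carbons differ in turn. In the isopropyl member this carbon bears two methyl groups and a hydrogen. In the acetoxymethyl member it is a methylene carbon bonded to the ester oxygen. In the 2-chlorophenyl member it is a carbon of a benzene ring, and the neighbouring ring carbon bears a chlorine atom. Chlorine thus appears in two members, bonded to C4 in one and three bonds away from C4 in the other. Oxygen also appears in two members, bonded to C4 in one and on the atom next to C4 in the other. The isopropyl group holds carbon and hydrogen alone.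

How high is the barrier to opening the ring, and how does it differ within these pairs?

Unless something else is named, an energy here is an electronic energy at ωB97M-V/def2-TZVP on geometries from B3LYP-D3(BJ)/def2-SVP in the gas phase, and a barrier is counted from the reactant at its lowest located minimum.

For the two members that carry chlorine, the barrier in electronic energy above the reactant at its lowest located minimum at ωB97M-V/def2-TZVP//B3LYP-D3(BJ)/def2-SVP in the gas phase for the 2-chlorophenyl member, 28.4 kcal/mol, is higher than that for the chloro member, 26.4 kcal/mol. For the two that carry oxygen, the barrier in electronic energy above the reactant at its lowest located minimum at ωB97M-V/def2-TZVP//B3LYP-D3(BJ)/def2-SVP in the gas phase for the acetoxymethyl member, 26.7 kcal/mol, and that for the methoxy member, 27.4 kcal/mol, are about the same. The isopropyl group brings a barrier for the isopropyl member of 28.6 kcal/mol in electronic energy above the reactant at its lowest located minimum at ωB97M-V/def2-TZVP//B3LYP-D3(BJ)/def2-SVP in the gas phase. Over the whole series the calculation finds a range of 2.2 kcal/mol between the lowest and the highest value of the barrier in electronic energy above the reactant at its lowest located minimum at ωB97M-V/def2-TZVP//B3LYP-D3(BJ)/def2-SVP in the gas phase in the series.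

The two ends of the breaking bond are the atoms to watch at the saddle point, and a charge there needs a definition: by bond order is meant the Wiberg bond order in the IAO basis, by charge the IAO charge, at B3LYP-D3(BJ)/def2-SVP. Does the place of the saddle point on the path differ from member to member? The transition state is central in all five members.

What charge does C6 carry there, the atom next to the one bearing the varied group? In rising order of the charge on C6 at the transition state: the methoxy member, -0.24 e; the chloro member, -0.21 e, and the isopropyl member, -0.21 e, and the acetoxymethyl member, -0.20 e, and the 2-chlorophenyl member, -0.19 e, about the same. And C3, opposite the varied group? The optimised saddle points have a charge of 0.40 e on C3 at the transition state of the chloro member, a charge of 0.38 e on C3 at the transition state of the 2-chlorophenyl member and a charge of 0.39 e on C3 at the transition state of the acetoxymethyl member. The two remaining members have a charge of 0.39 e on C3 at the transition state of the methoxy member and a charge of 0.38 e on C3 at the transition state of the isopropyl member.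

One quantity remains, the energy between each ring and its open chain. In the products the varied group still stands on C4, now between the doubly bonded C6 and the singly bonded C9, as in `C/C=C(\Cl)C=C=O` from the chloro member and `C/C=C(/C=C=O)OC` from the methoxy member. How much energy separates the two sides in each member? In rising order of the reaction energy in electronic energy between the separate, relaxed molecules of the two sides at ωB97M-V/def2-TZVP//B3LYP-D3(BJ)/def2-SVP in the gas phase: the chloro member, -1.5 kcal/mol, and the acetoxymethyl member, -0.8 kcal/mol, about the same; the 2-chlorophenyl member, 0.6 kcal/mol; the isopropyl member, 2.5 kcal/mol; the methoxy member, 7.5 kcal/mol.

Does the lower reaction energy go along with the lower barrier here?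

Among the five members, in four of the five pairs that differ in both, the lower barrier in electronic energy above the reactant at its lowest located minimum at ωB97M-V/def2-TZVP//B3LYP-D3(BJ)/def2-SVP in the gas phase goes with the lower reaction energy between the separate, relaxed molecules of the two sides, in the other one with the higher.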